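`[cH:6]1ccc[c:10]([CH3:1])[c:5]1-[c:11]1[n:8]c(CCC)[nH][c:3]1-[c:4]1[cH:7]cccn1`

A: An imidazole ring lies at the centre, with a propyl chain on the carbon between its nitrogens. C3 carries a pyridine ring through C3-C4, joined at the pyridine carbon beside its nitrogen, and C11 carries a methyl-bearing benzene ring through C5-C11. Here is the drawing: `[cH:6]1ccc[c:10]([CH3:1])[c:5]1-[c:11]1[n:8]c(CCC)[nH][c:3]1-[c:4]1[cH:7]cccn1`

B: Before we read it, where do the geometries and energies come from?

A: Behind energies and geometries stands a neural network potential, OrbMol v2.

B: Which part of this drawing moves?

A: The motion is the passage of two linked aromatic rings through one plane. The bond in question is C5-C11, linking the benzene ring to the imidazole ring.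

B: What sits on either side of that bond?

A: Around C5-C11, C6 bears a hydrogen, C10 bears a methyl group, N8 is bare and C3 bears an aryl ring.

B: The methyl group has to go past something on its way through. Which atom does it meet, and what does the ring hydrogen meet?

A: In the flat form C10 lines up with N8, and C6 with C3.

B: How far from the plane do the rings stand at each point, and does the bond itself stretch?

A: The twist about C5-C11 reads 17° at the saddle, against about 65° before the turn and about 70° after the turn. At the transition state the torsion C10-C5-C11-C3 comes to 160°. C5-C11 stays at 1.48 Å throughout.

B: How tight do the contacts get on the way through?

A: Where C10 passes N8, the nearest approach is H1···N8 at 2.53 Å. At the saddle point, where C6 meets C3, H6···H7 is down to 2.11 Å.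

B: Does the angle at C11 open up, and does anything else move besides the benzene ring?

A: Before the turn the angle C5-C11-C3 is 129°, at the transition state 130°, after the turn 129°. C3-C4 turns as well on the way.

B: What does the passage cost?

A: The zero is the starting minimum, in gas-phase electronic energy, if nothing else is said. The turn goes over a saddle point 10.3 kcal/mol above the start in electronic energy and meets a barrier of 11.6 kcal/mol in free energy at 298 K, low modes treated after Grimme. The barrier belongs to a single starting conformer.

B: Where does the turn end up?

A: The end lies at 0.2 kcal/mol in electronic energy against the start, which counts as level. The free energy of the step at 298 K comes to 0.3 kcal/mol.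

B: Did the run cover the other way through, with the methyl group passing the pyridine side?

A: A second flat form, C10 beside C3, was left out.

B: And what did the source learn to reproduce?

A: The potential was built to copy ωB97M-V in def2-TZVPD.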